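Which bonds have to be made and broken, between which labelled atoms, in the step `OC[C:4](/[CH:8]=[CH:9]\[CH:1]=[CH2:6])=[O:5]>>OC[C:4]1=[CH:8][CH:9]=[CH:1][CH2:6][O:5]1`?

As drawn, from left to right, this step is a 6 pi electrocyclic ring closure.

C6-O5 is the one bond to be made, and no bond has to be broken. The reactant, `[CH2:6]=[CH:1]/[CH:9]=[CH:8]\[C:4](=[O:5])CO`, is an open-chain ketone. Its carbonyl carbon C4 carries the oxygen O5, a hydroxymethyl group and a chain of four carbons, C8, C9, C1 and C6. That chain holds two carbon-carbon double bonds, C9-C8 and C6-C1, and ends in C6, a methylene carbon with two hydrogens; C8, C9 and C1 carry one hydrogen each. The product, `OC[C:4]1=[CH:8][CH:9]=[CH:1][CH2:6][O:5]1`, is a six-membered ring holding one oxygen, and O5 in it is bonded to C4 and C6. C4-O5 drops to a single bond. C9-C8 drops to a single bond. C6-C1 drops to a single bond. C8-C4 rises to a double bond. C1-C9 rises to a double bond.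

Both levels are run on one set of geometries, from B3LYP-D3(BJ)/def2-SVP; each reaction energy is taken between the reactant and the product, each at its lowest located minimum; the comparison is of electronic energies in the gas phase. For this step the calculation gives a reaction energy of 3.4 kcal/mol at B3LYP-D3(BJ)/def2-SVP and of 5.9 kcal/mol at B3LYP-D3(BJ)/def2-TZVP, a shift of +2.5 kcal/mol. For this class (178 counted steps), the shift has its median at +2.9 kcal/mol; +2.0 kcal/mol to +3.5 kcal/mol holds eight of ten; among those counted, this step lies inside that span. Given a further step of the class, add 2.9 kcal/mol to its reaction energy at B3LYP-D3(BJ)/def2-SVP to estimate the one at B3LYP-D3(BJ)/def2-TZVP, give or take 0.9 kcal/mol, that span's farthest reach from its median; that margin is on the change of level alone. On this step: 3.4 kcal/mol plus 2.9 kcal/mol gives 6.3 kcal/mol, against 5.9 kcal/mol at B3LYP-D3(BJ)/def2-TZVP; the difference, 0.4 kcal/mol, is inside the margin.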